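The two structures differ in one group. In `CC[O:3][C:9]1(CCOC)[N:8]=[N:2]1` the methylene carbon attached to C9 bears a methoxymethyl group, and in `CCOC(=O)C[C:9]1([O:3]CC)[N:8]=[N:2]1` that methylene carbon bears an ethoxycarbonyl group. Everything else is shared: the ring closed by C9, N8 and N2, the ethoxy group attached to C9 through O3, and the methylene carbon itself. The methoxymethyl member reacts as drawn in `CC[O:3][C@@:9]1(CCOC)[N:8]=[N:2]1>>CC[O:3][C:9]CCOC.[N:8]#[N:2]`, and the ethoxycarbonyl member as drawn in `CCOC(=O)C[C@:9]1([O:3]CC)[N:8]=[N:2]1>>CCOC(=O)C[C:9][O:3]CC.[N:8]#[N:2]`.

Read from reactant to product, both equations describe one event. C9-N8 breaks, C9-N2 breaks in the same step, the two nitrogen atoms leave as dinitrogen, and C9 remains bonded to O3 and to the methylene carbon. Both breaking bonds end at C9. The methylene carbon is next to C9 and keeps its bonds, and the varied group is attached to that carbon, two bonds away from C9.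

The change therefore touches no reacting atom directly, and several questions stay open. Does a group at that distance reach the barrier at all? If so, in which direction, and by how much? Does it reach the two carbon-nitrogen bonds, or the charges on the ring atoms?

What follows is electronic energy at ωB97M-V/def2-TZVP on geometries from B3LYP-D3(BJ)/def2-SVP in the gas phase, with each barrier counted from the reactant at its lowest located minimum, wherever nothing else is named. In the calculation, going from the methoxymethyl member to the ethoxycarbonyl member lowers the barrier in electronic energy above the reactant at its lowest located minimum at ωB97M-V/def2-TZVP//B3LYP-D3(BJ)/def2-SVP in the gas phase by 1.4 kcal/mol, from 31.8 kcal/mol to 30.4 kcal/mol.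

The next place to look is the transition state of each member, taken bond by bond. The charges are IAO charges and the bond orders are of Wiberg's kind, in the IAO basis, at B3LYP-D3(BJ)/def2-SVP. For both structures, the transition state is early in both members.

The varied group stands nearest to C9, so that carbon and its two breaking bonds are the place to begin. How far has C9-N8 come in each member, and how far has C9-N2 come? Has the charge on C9 shifted from one member to the other, and do N8 and N2 show any shift? Set side by side, the two members are about the same in the share of its change in bond order that C9-N8 has made, the share of its change in bond order that C9-N2 has made, the charge on C9, the charge on N8 and the charge on N2, all at the transition state.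

There remains the end of the path, where each member arrives at a product with divalent C9 beside dinitrogen. At that end, the reaction energy in electronic energy between the separate, relaxed molecules of the two sides at ωB97M-V/def2-TZVP//B3LYP-D3(BJ)/def2-SVP in the gas phase for the methoxymethyl member, -0.5 kcal/mol, and that for the ethoxycarbonyl member, -1.2 kcal/mol, are about the same.

The pair of barriers can be read once more, and how far the effect hangs on the method is for the reader to judge from the two statements. In the second reading, the barrier in electronic energy above the reactant at its lowest located minimum at B3LYP-D3(BJ)/def2-SVP in the gas phase for the ethoxycarbonyl member, 27.0 kcal/mol, is lower than that for the methoxymethyl member, 28.7 kcal/mol.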